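In the reaction `[H]/N=[CH:2]\[CH:8]=[C:4](\C)[O:6]O>>C[C:4]#[CH:8].[H]/N=[CH:2]\[O:6]O`, C2-O6 forms, C8-C2 breaks and C4-O6 breaks. A class here gathers steps in which the same bonds change; in this step a carbon-oxygen bond forms, a carbon-carbon bond breaks, a carbon-oxygen bond breaks and a carbon-carbon double bond becomes a triple bond; its fellow members are steps that start from one molecule, from a public data set, recomputed here. For the class it counts which bonds change and which of them share an atom, nothing else in the molecule; no member has more than 10 non-hydrogen atoms.

The reactant is an open chain with an imine at one end and a hydroperoxy group on an alkene at the other. C2 is the imine carbon: it carries one hydrogen, a double bond to the nitrogen and a single bond to C8. C8 carries one hydrogen, and its double bond runs to C4. C4 bears a methyl group and O6, the oxygen of the hydroperoxy group that is bound to carbon. C2 and O6 are unbonded in the reactant, three bonds apart along the chain C2, C8, C4, O6. In the same step C4-C8 rises to a triple bond. At the saddle point C2, C8, C4 and O6 make up a ring of four atoms. One molecule gives two. One product is propyne, `[CH:8]#[C:4]C`, whose new feature is the triple bond between C4 and C8; C4 now bears the methyl group, and C8 its hydrogen. The other product, `[H]/N=[CH:2]\[O:6]O`, has C2-O6 as its new bond; C2 now bears the nitrogen, its hydrogen and the hydroperoxy group.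

Both barriers count from the minimum at the reactant end of the path, at B3LYP-D3(BJ)/def2-SVP in the gas phase, with geometries and harmonic frequencies of that level; in this class one molecule passes through the saddle point. To the electronic barrier is added the change in zero-point energy, the energy that a molecule's vibrations keep even at absolute zero. This step has an electronic barrier of 89.3 kcal/mol; with zero-point energy it stands at 85.8 kcal/mol: a correction of -3.5 kcal/mol. 78 steps of the class are counted: their median correction is -3.4 kcal/mol, and four of five run from -4.2 kcal/mol to -2.4 kcal/mol; this step's correction lies inside that range. With 3.4 kcal/mol taken off, the electronic barrier met the barrier with zero-point energy within 1.0 kcal/mol in at least four of five counted steps; the same serves for a further step of the class. Applied here the rule yields 85.9 kcal/mol, the calculation 85.8 kcal/mol; that leaves 0.1 kcal/mol, which is inside the margin.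

How often such an estimate holds was counted on some computed cases of the class; for further cases it may hold less often.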